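Student: Which bonds change in `C=CC[N+:8](=[CH2:3])[O-:4].CC(=O)N[CH:1]=[CH2:6]>>C=CC[N:8]1[CH2:3][C@H:1](NC(C)=O)[CH2:6][O:4]1`, and how high is its barrier?

Tutor: Two bonds have to form, C3-C1 and O4-C6. No bond is cut outright. Two others change their order: C3-N8 drops to a single bond, and C1-C6 drops to a single bond.

Let's see where those atoms sit. Take the nitrone `C=CC[N+:8](=[CH2:3])[O-:4]`. C3 is its methylene carbon, double-bonded to N8, and N8 also carries the allyl group and the oxygen, O4. As drawn, N8 bears a formal plus charge and O4 a formal minus charge. Now take the vinyl amide `[CH2:6]=[CH:1]NC(C)=O`. C1 is the vinyl carbon joined to the amide nitrogen, and C6 is the methylene end of the same double bond.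

Next, pair the ends as the product has them: C3 meets C1, and O4 meets C6. The nitrogen and the oxygen of the nitrone stay bonded throughout. Walk round the ring of `C=CC[N:8]1[CH2:3][C@H:1](NC(C)=O)[CH2:6][O:4]1` and you pass N8, C3, C1, C6, O4 and arrive back at N8, so the ring has five members and the formal charges are gone. In that product C3 is a ring methylene between N8 and C1, and C6 is a ring methylene between C1 and O4. The acetamide group stays on C1, the one stereocentre drawn in the product. The allyl group stays on N8, and its double bond carries no label.

C3-C1 and O4-C6 form in the same step, and the transition state of that step has the endo shape. That covers the structures, so let's turn to your second question.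

Energies are electronic, at B3LYP-D3(BJ)/def2-SVP; the barrier is counted from the complex of the two partners; each number in a solvent rests on single points at the gas-phase geometries and is set against the gas phase; 0.5 kcal/mol or less counts as about the same. The calculation gives this step a barrier of 26.4 kcal/mol in the gas phase. For acetonitrile, the conductor-like model lowers the barrier by 2.3 kcal/mol; SMD lowers it by 2.7 kcal/mol. For toluene, the conductor-like model lowers the barrier by 1.3 kcal/mol; SMD lowers it by 1.2 kcal/mol. Acetonitrile leaves the barrier 1.0 kcal/mol below where toluene leaves it, both in the conductor-like model. By charge is meant the IAO charge. The labelled atoms are C3, N8 and O4 of the nitrone and C1 and C6 of the vinyl amide as drawn: at them C3-C1 and O4-C6 form, C3-N8 drops to a single bond, and C1-C6 drops to a single bond. At the transition state the labelled atoms bear 0.33 e less charge, signs aside, than at the reactant end of the path. Take 100 steps computed alike whose labelled atoms bear over 0.10 e less charge, signs aside, at the transition state: acetonitrile in the conductor-like model lowers the barrier in 31 of them, leaves it about the same in 36 and raises it in 33; this step is among the 31 with the lower barrier; in SMD acetonitrile lowers this step's barrier.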